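`C/[CH:9]=[CH:1]/[CH:2]=[CH:3]/C#N.C[CH:6]=[O:8]`

Let us start at the board with the bonds. Two bonds form: C3-C6 forms between the diene end that carries the cyano group and the carbonyl carbon, and C9-O8 forms between the diene end that carries the methyl group and the carbonyl oxygen. Inside the diene `C/[CH:9]=[CH:1]/[CH:2]=[CH:3]/C#N`, C3-C2 drops to a single bond, C1-C9 drops to a single bond, and C2-C1 rises to a double bond. In the aldehyde `C[CH:6]=[O:8]`, C6-O8 drops to a single bond. What comes out is the ring `C[C@@H:9]1[CH:1]=[CH:2][C@H:3](C#N)[C@@H:6](C)[O:8]1`, with five carbons and one oxygen. At the saddle point the reacting atoms form a ring of six atoms, and the shape is exo.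

Now we ask: how high is the barrier, and which number do we mean when we say that word? We fix a convention before any energy goes on the board: the level is ωB97M-V/def2-TZVP//B3LYP-D3(BJ)/def2-SVP in the gas phase and the energies are given in electronic energy, unless something else is named; a barrier is counted from the separated molecules. For this saddle point the calculation gives a barrier in electronic energy above the separated molecules at ωB97M-V/def2-TZVP//B3LYP-D3(BJ)/def2-SVP in the gas phase that comes to 24.1 kcal/mol.

From here we walk through the kinds of energy one by one. With the vibrations at rest included, we write a barrier in electronic energy with zero-point energy above the separated molecules at ωB97M-V/def2-TZVP//B3LYP-D3(BJ)/def2-SVP in the gas phase that comes to 26.5 kcal/mol. Next on the board comes a barrier in enthalpy above the separated molecules at ωB97M-V/def2-TZVP//B3LYP-D3(BJ)/def2-SVP in the gas phase that comes to 25.3 kcal/mol.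

Then the free energy. The same saddle point now carries a barrier in free energy (harmonic, 1 atm) above the separated molecules at ωB97M-V/def2-TZVP//B3LYP-D3(BJ)/def2-SVP in the gas phase that comes to 39.6 kcal/mol. The free energy of activation is the difference in free energy between the transition state and the starting molecules, and it is the quantity that enters the rate constant in transition state theory.

How do the low modes enter? Treated the other way, they leave us with a barrier in free energy (low modes after Grimme, 1 atm) above the separated molecules at ωB97M-V/def2-TZVP//B3LYP-D3(BJ)/def2-SVP in the gas phase that comes to 39.8 kcal/mol.

What remains is the standard state. With the harmonic treatment kept and the standard state changed, the computed value is a barrier in free energy (harmonic, 1 M) above the separated molecules at ωB97M-V/def2-TZVP//B3LYP-D3(BJ)/def2-SVP in the gas phase that comes to 37.7 kcal/mol.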